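Which bonds have to be made in `CO[c:1]1[cH:6][cH:3]o[cH:5]1.Brc1ccc(C[CH:8]=[O:2])cc1>>CO[C:1]1=[CH:6][C@@H:3]2O[C@H:5]1[O:2][C@H:8]2Cc1ccc(Br)cc1`? The drawing answers that much: C3-C8 forms and C5-O2 forms. C8-O2 drops to a single bond, C3-C6 and C1-C5 drop to single bonds, and C6-C1 rises to a double bond. C3 and C5 are the two ring carbons joined to the ring oxygen, the methoxy group stands on C1, and C8 carries the methylene group with the brominated benzene ring. The step drawn here, read from left to right, is a hetero-Diels-Alder reaction of a diene with a heterodienophile. The saddle point in question is exo, and its reacting atoms form a ring of six atoms.

What has to be known next? How high is that saddle point, in which kind of energy, and counted from where? A barrier means nothing until its convention is named: the setting, unless another is named: electronic energy, ωB97M-V/def2-TZVP//B3LYP-D3(BJ)/def2-SVP, the gas phase, with a barrier measured from the separated molecules. On that footing the calculation finds a 23.7 kcal/mol barrier at ωB97M-V/def2-TZVP//B3LYP-D3(BJ)/def2-SVP in the gas phase, in electronic energy, above the separated molecules.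

What does a bare electronic energy leave out? Zero-point energy is the vibrational energy that a molecule keeps even at absolute zero. With that term in the count, the step carries a 25.6 kcal/mol barrier at ωB97M-V/def2-TZVP//B3LYP-D3(BJ)/def2-SVP in the gas phase, in electronic energy with zero-point energy, above the separated molecules. And enthalpy? Here the step has a 24.8 kcal/mol barrier at ωB97M-V/def2-TZVP//B3LYP-D3(BJ)/def2-SVP in the gas phase, in enthalpy, above the separated molecules. What does free energy make of the same saddle point? It comes out as a 39.3 kcal/mol barrier at ωB97M-V/def2-TZVP//B3LYP-D3(BJ)/def2-SVP in the gas phase, in free energy (harmonic, 1 atm), above the separated molecules. Does the handling of the low modes matter? That treatment brings a 40.3 kcal/mol barrier at ωB97M-V/def2-TZVP//B3LYP-D3(BJ)/def2-SVP in the gas phase, in free energy (low modes after Grimme, 1 atm), above the separated molecules. The standard state remains to be asked about, and the other one gives a 38.4 kcal/mol barrier at ωB97M-V/def2-TZVP//B3LYP-D3(BJ)/def2-SVP in the gas phase, in free energy (low modes after Grimme, 1 M), above the separated molecules.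

Each of these counts starts from the separated molecules. Is there a second zero? Against it the calculation places a 31.4 kcal/mol barrier at ωB97M-V/def2-TZVP//B3LYP-D3(BJ)/def2-SVP in the gas phase, in electronic energy, above the complex of the two partners. The same zero carries a 34.2 kcal/mol barrier at ωB97M-V/def2-TZVP//B3LYP-D3(BJ)/def2-SVP in the gas phase, in free energy (low modes after Grimme, 1 atm), above the complex of the two partners. How far apart do the two zeros lie? Counted from the complex of the two partners the barrier in electronic energy at B3LYP-D3(BJ)/def2-SVP in the gas phase is 9.9 kcal/mol higher than counted from the separated molecules. Keep basis-set superposition in mind: with a double-zeta basis, partners that sit close use each other's basis functions, so the complex and the saddle point both come out a few kcal/mol too low relative to the separated molecules.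

Where does the step lead? The calculation has a 6.6 kcal/mol reaction energy at ωB97M-V/def2-TZVP//B3LYP-D3(BJ)/def2-SVP in the gas phase, in electronic energy, between the minima at the two ends of the path. The geometry level has a 12.6 kcal/mol reaction energy at B3LYP-D3(BJ)/def2-SVP in the gas phase, in electronic energy, between the minima at the two ends of the path.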